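Two bonds have to change in `N#C[C:1]1(C#N)[CH2:4][N:2]1c1ccc(-c2ccccc2)cc1>>N#C[C-:1](C#N)[N+:2](c1ccc(-c2ccccc2)cc1)=[CH2:4]`: C1-C4 and N2-C4. As drawn, from left to right, this step is a ring opening of an aziridine to an azomethine ylide. The reactant holds a three-membered ring of C1, N2 and C4: one nitrogen and two carbons, joined to one another by single bonds, with no formal charge on any atom. C1 carries two cyano groups and no hydrogen. Each cyano group is a carbon triple-bonded to a nitrogen, and each is attached to C1 through its carbon. C4 is a methylene carbon, with two hydrogens and no other substituent. N2 has three bonds: two in the ring, and a third to an aryl group. That aryl group is a benzene ring attached to N2 at one carbon, with a phenyl group on the para carbon opposite. The molecule therefore has two benzene rings in a line beyond the nitrogen, and the three-membered ring at one end. In the step, C1-C4 breaks, and the ring opens at the bond between its two carbons. N2-C4 rises to a double bond. The cyano groups stay on C1, and the aryl group stays on N2. The product is an open chain of C1, N2 and C4, with N2 in the middle and the same atoms as the reactant. New in it are the double bond from N2 to the methylene carbon C4, a formal positive charge on N2, and a formal negative charge on C1. Barriers from the reactant at its lowest located minimum, in electronic energy, in the gas phase, on geometries optimised at B3LYP-D3(BJ)/def2-SVP. From B3LYP-D3(BJ)/def2-SVP to ωB97M-V/def2-TZVP this step's barrier goes from 24.2 kcal/mol to 32.2 kcal/mol: by +8.0 kcal/mol. The class's own record, 57 steps computed alike: a median move of +8.1 kcal/mol, eight of ten from +7.3 kcal/mol to +8.3 kcal/mol: this step lies inside that span. What to allow for on a next step of this class computed alike: 0.8 kcal/mol around the barrier at B3LYP-D3(BJ)/def2-SVP with the class's median added, as in eight of ten or more of these steps. For this step the sum is 32.3 kcal/mol and the barrier at ωB97M-V/def2-TZVP 32.2 kcal/mol: 0.1 kcal/mol apart, within the allowance.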